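`CN(C)C(=O)[c:2]1cc[c:3]([O:5][CH2:1][CH:7]=[CH2:10])[cH:6][cH:11]1`

C6-C10 has to be made and O5-C1 has to be broken in the step `CN(C)C(=O)[c:2]1cc[c:3]([O:5][CH2:1][CH:7]=[CH2:10])[cH:6][cH:11]1>>CN(C)C(=O)[C:2]1=[CH:11][C@@H:6]([CH2:10][CH:7]=[CH2:1])[C:3](=[O:5])C=C1`. As drawn, from left to right, this step is a Claisen-type [3,3]-sigmatropic rearrangement of an allyl vinyl or allyl aryl ether, sulfide or amine.

What do the drawn structures alone settle? O5 starts on the ring carbon C3 and carries the allyl chain through C1, while C7 and C10 hold the double bond of that chain. The chain is joined to O5 by C1 in the reactant and to C6 by C10 in the product. C6 is the ring neighbour of C3, and it keeps its hydrogen. The dimethylamide group stays on C2 throughout. Two bonds are not enough for the full account, then. C3-O5 rises to a double bond, and so does C1-C7. C7-C10 drops to a single bond. In the ring, C6-C3 and C6-C11 drop to single bonds, and C11-C2 rises to a double bond.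

The drawing names the atoms and leaves the energy open. The saddle point and the minima on both sides were optimised at B3LYP-D3(BJ)/def2-SVP, and every other level here is a single point on those geometries. At the saddle point, six of the labelled atoms form a ring of boat shape, and a bond that changes lies outside it. Three things remain to be asked. How much does the barrier depend on the level used for the energy? How high is it at each level? And where does the product stand at each level? The setting, unless another is named: electronic energy, B3LYP-D3(BJ)/def2-SVP, the gas phase, with a barrier measured from the reactant at its lowest located minimum.

The differences come ahead of the heights. What does the dispersion term contribute? At B3LYP-D3(BJ)/def2-SVP, in electronic energy, the D3(BJ) dispersion term lowers the barrier, counted from the reactant at its lowest located minimum, by 3.1 kcal/mol. What does a single point at M06-2X/6-31G(d) do? In electronic energy in the gas phase, the change from B3LYP-D3(BJ)/def2-SVP to M06-2X/6-31G(d)//B3LYP-D3(BJ)/def2-SVP raises the barrier, counted from the reactant at its lowest located minimum, by 9.3 kcal/mol. And a single point at PBE0-D3(BJ)/def2-TZVP? In electronic energy in the gas phase, the change from B3LYP-D3(BJ)/def2-SVP to PBE0-D3(BJ)/def2-TZVP//B3LYP-D3(BJ)/def2-SVP raises the barrier, counted from the reactant at its lowest located minimum, by 2.0 kcal/mol.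

Differences alone give no height, so the barriers themselves come next, in the same order. The level of the geometry carries a barrier of 37.8 kcal/mol at B3LYP-D3(BJ)/def2-SVP in the gas phase, in electronic energy, above the reactant at its lowest located minimum. Beside it stands a barrier of 40.9 kcal/mol at B3LYP/def2-SVP//B3LYP-D3(BJ)/def2-SVP in the gas phase, in electronic energy, above the reactant at its lowest located minimum. Then comes a barrier of 47.1 kcal/mol at M06-2X/6-31G(d)//B3LYP-D3(BJ)/def2-SVP in the gas phase, in electronic energy, above the reactant at its lowest located minimum. The remaining level carries a barrier of 39.8 kcal/mol at PBE0-D3(BJ)/def2-TZVP//B3LYP-D3(BJ)/def2-SVP in the gas phase, in electronic energy, above the reactant at its lowest located minimum.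

Now the other end of the path, and the same sceptical question about the product. The level of the geometry has a 10.5 kcal/mol reaction energy at B3LYP-D3(BJ)/def2-SVP in the gas phase, in electronic energy, between the reactant and the product, each at its lowest located minimum. Beside it stands an 11.4 kcal/mol reaction energy at B3LYP/def2-SVP//B3LYP-D3(BJ)/def2-SVP in the gas phase, in electronic energy, between the reactant and the product, each at its lowest located minimum. Then comes a 12.3 kcal/mol reaction energy at M06-2X/6-31G(d)//B3LYP-D3(BJ)/def2-SVP in the gas phase, in electronic energy, between the reactant and the product, each at its lowest located minimum. The remaining level has a 9.7 kcal/mol reaction energy at PBE0-D3(BJ)/def2-TZVP//B3LYP-D3(BJ)/def2-SVP in the gas phase, in electronic energy, between the reactant and the product, each at its lowest located minimum.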